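`O=c1o[cH:3][cH:5][cH:8][cH:7]1.C1CC1[CH:2]=[CH2:4]>>O=C1O[C@@H:3]2[CH:5]=[CH:8][C@H:7]1[C@@H:2](C1CC1)[CH2:4]2`

`O=c1o[cH:3][cH:5][cH:8][cH:7]1.Br[CH:2]=[CH2:4]>>O=C1O[C@@H:3]2[CH:5]=[CH:8][C@H:7]1[C@@H:2](Br)[CH2:4]2`

One class holds both reactions shown: taken from left to right as drawn, either one is a Diels-Alder reaction of a 2-pyrone with an alkene.

Both left-hand sides hold the same pyrone, a six-membered ring of one oxygen and five carbons. In this ring, the ring oxygen is bonded to C3 and to the carbonyl carbon, the carbonyl carbon is bonded to C7, and C5 and C8 link C3 to C7. Beside the pyrone stands an alkene with the double bond C2-C4, and C4 is a methylene end. Each right-hand side is a single molecule, a bridged bicyclic lactone. In both reactions C7-C2 forms and C3-C4 forms, and no bond breaks as drawn. C2-C4 drops to a single bond, C7-C8 drops to a single bond, C5-C3 drops to a single bond, and C8-C5 rises to a double bond. The new carbocycle has six members, and the ring oxygen and the carbonyl carbon span it as a bridge. The one group changed is the substituent on C2: a cyclopropyl ring in the cyclopropyl member, a bromine atom in the bromo member. On the left-hand side this group sits on C2, an alkene carbon. On the right-hand side it sits on C2 again, now a ring carbon bonded to C7 and C4. It thus stands directly on an atom whose bonds change, on both sides.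

Both reaction energies are defined alike: the difference between the separate, relaxed molecules of the two sides, with the left-hand side subtracted; reaction energies are ranked with their signs, the more negative being the lower, and not ranked at 1.0 kcal/mol or less apart; gas phase and electronic energy are common to the four reaction energies; the same structures, those optimised at B3LYP-D3(BJ)/def2-SVP, are used at both levels.

At B3LYP/def2-SVP the reaction energy of the cyclopropyl member is -16.8 kcal/mol and that of the bromo member -19.0 kcal/mol: a difference of 2.2 kcal/mol, and the bromo member lies lower.

The cyclopropyl member's reaction energy at B3LYP-D3(BJ)/def2-SVP amounts to -25.6 kcal/mol, the bromo member's to -27.5 kcal/mol; the bromo member's reaction energy is the lower of the two, by 1.9 kcal/mol.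

The difference, the bromo member's reaction energy less the cyclopropyl member's, is what a formal exchange would cost or give: the bromo member's reaction forwards together with the cyclopropyl member's backwards.

Putting B3LYP-D3(BJ)/def2-SVP in place of B3LYP/def2-SVP shifts the cyclopropyl member's reaction energy by -8.8 kcal/mol and the bromo member's by -8.5 kcal/mol; with its sign, the difference is -2.2 kcal/mol before and -1.9 kcal/mol after the change, 0.3 kcal/mol apart.

For 168 counted pairs from 123 reactions of the class, signs aside, the median is 9.7 kcal/mol for a reaction energy's shift and 0.7 kcal/mol for a difference's change, and 1.2 kcal/mol bounds the change in eight pairs out of ten; ranking is possible at B3LYP/def2-SVP for 125 pairs: at B3LYP-D3(BJ)/def2-SVP the ranking comes out the same in 107, opposite in none, too close to call in 18; this pair was itself counted for the class.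

On a further pair from this class, the difference at B3LYP/def2-SVP serves as the estimate at B3LYP-D3(BJ)/def2-SVP, to within 1.2 kcal/mol eight times out of ten; the ranking is kept in 107 of 125 ranked pairs; a difference changes by 0.7 kcal/mol in the median, a reaction energy on its own shifts by 9.7 kcal/mol: at least twice as much; agreement between the two settings is counted; the accuracy of either level is a separate matter.

For this pair the rule is off by 0.3 kcal/mol, a miss within the 1.2 kcal/mol that covers eight pairs in ten; and the bromo member keeps the lower reaction energy from B3LYP/def2-SVP to B3LYP-D3(BJ)/def2-SVP.

How often such an estimate holds was counted on some computed cases of the class; for further cases it may hold less often.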